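Draw the two starting materials side by side: `N[C:8](=O)[CH2:4][CH2:5][O:7]O` and `O=[C:8](O)[CH2:4][CH2:5][O:7]O`. Each has a carbonyl carbon, C8, joined to a chain of two methylene carbons, C4 and C5, and C5 carries the peroxide through O7. The one thing that differs is the group on C8: an amino group in one molecule, a hydroxy group in the other. That group sits directly on a reacting atom. In the same step, C8-O7 forms, C4-C8 breaks, C5-O7 breaks, and C5-C4 rises to a double bond. Ethylene leaves, and the reacting atoms form a ring of four atoms at the transition state.

The forecaster reasoned that whatever fed electron density into C8 through the carbonyl would steady that carbon and ease the attack on O7. The forecaster judged the amino group to be the stronger lone-pair donor of the two. The forecaster concluded that this extra donation would give the amino member the lower barrier. The forecaster expected a clear but limited gap because the donor would act through a carbonyl that was itself being reorganised.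

What follows is electronic energy at ωB97M-V/def2-TZVP on geometries from B3LYP-D3(BJ)/def2-SVP in the gas phase wherever nothing else is named, with each barrier counted from the minimum at the reactant end of the path. The blind forecast that the amino member would have the lower barrier does not hold: the barrier in electronic energy above the minimum at the reactant end of the path at ωB97M-V/def2-TZVP//B3LYP-D3(BJ)/def2-SVP in the gas phase for the hydroxy member, 71.5 kcal/mol, is lower than that for the amino member, 73.3 kcal/mol. On the size of the gap, the blind forecast of 2.5 kcal/mol for the gap by which the amino member would lie below the other, both barriers taken in electronic energy above the minimum at the reactant end of the path at ωB97M-V/def2-TZVP//B3LYP-D3(BJ)/def2-SVP in the gas phase, came out 4.3 kcal/mol too large. Set side by side, the barrier in electronic energy above the minimum at the reactant end of the path at ωB97M-V/def2-TZVP//B3LYP-D3(BJ)/def2-SVP in the gas phase of the hydroxy member lies 1.8 kcal/mol below that of the amino member.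

Now the transition states, one bond at a time. The bond orders are of Wiberg's kind, in the IAO basis, at B3LYP-D3(BJ)/def2-SVP. C8 carries the changed group, and the new bond at that carbon is C8-O7. For this bond, the share of its change in bond order that C8-O7 has made at the transition state of the hydroxy member, 64%, is larger than that at the transition state of the amino member, 56%. Within the hydroxy member, at the transition state of the hydroxy member, C5-O7 and C8-O7 are about equally far along. The other two bonds on the list are C4-C8 and C5-O7. The two members are about the same in the mean share of their change in bond order that the three forming and breaking bonds have made, the share of its change in bond order that C4-C8 has made, the share of its change in bond order that C5-O7 has made and the synchronicity, all at the transition state.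

The path ends at ethylene plus `NC(=O)OO` for one member and `O=C(O)OO` for the other. For these two ends, the reaction energy in electronic energy between the minima at the two ends of the path at ωB97M-V/def2-TZVP//B3LYP-D3(BJ)/def2-SVP in the gas phase for the amino member, 12.9 kcal/mol, is lower than that for the hydroxy member, 17.0 kcal/mol.

One last look goes to the method that supplied the geometries. The amino member has a barrier for the amino member of 71.4 kcal/mol in electronic energy above the minimum at the reactant end of the path at B3LYP-D3(BJ)/def2-SVP in the gas phase. The hydroxy member has a barrier for the hydroxy member of 70.4 kcal/mol in electronic energy above the minimum at the reactant end of the path at B3LYP-D3(BJ)/def2-SVP in the gas phase.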